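`C1CC1[C:7]#[N+:8][CH2-:3].C/[N:5]=[CH:4]/CC(F)(F)F`

When all we change is the group on C7, which quantity at the transition state moves along with the barrier? Let us put one member on the board and read it slowly: `C1CC1[C:7]#[N+:8][CH2-:3].C/[N:5]=[CH:4]/CC(F)(F)F>>C[N:5]1[CH2:3][N:8]=[C:7](C2CC2)[C@H:4]1CC(F)(F)F`. One partner is `[CH2-:3][N+:8]#[C:7]C1CC1`. In it, C7 is triply bonded to N8, N8 carries the formal positive charge, and C3 is a methylene end with the formal negative charge. The other partner is `C/[N:5]=[CH:4]/CC(F)(F)F`, with a double bond between C4 and N5. N5 carries a methyl group, and C4 carries a trifluoroethyl group.

Two bonds form, C7-C4 and C3-N5. C4-N5 drops to a single bond, and C7-N8 drops to a double bond. The product `C[N:5]1[CH2:3][N:8]=[C:7](C2CC2)[C@H:4]1CC(F)(F)F` holds a five-membered ring. Walking round that ring from C7, we meet N8, C3, N5 and C4. All five members share this much: the same reacting atoms, the same labels and the same partner bearing the trifluoroethyl group.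

What differs sits directly on C7, one of the two carbons that join up. The cyclopropyl member is already on the board. In its place we can write `[CH2-:3][N+:8]#[C:7]C(C)C` for the isopropyl member, `[CH2-:3][N+:8]#[C:7]C(F)F` for the difluoromethyl member, `[CH2-:3][N+:8]#[C:7]CCC` for the propyl member and `[CH2-:3][N+:8]#[C:7]COC` for the methoxymethyl member. Every one of these groups joins C7 through a carbon. That attached carbon is the place to look.

In the cyclopropyl and isopropyl members, it bears two other carbons. The cyclopropyl group is a three-membered ring. In the propyl member, the attached carbon bears one other carbon. These three groups consist of carbon and hydrogen alone. In the methoxymethyl member, the attached carbon bears an oxygen, and in the difluoromethyl member it bears two fluorines. That gives us two groups of members as drawn, three and two.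

Do the barriers divide along that same line, and how high is the climb in each member? Unless something else is named, barriers are counted from the complex of the two partners and given in electronic energy, in the gas phase, at ωB97M-V/def2-TZVP//B3LYP-D3(BJ)/def2-SVP. The calculation ranks the five, in rising order of the barrier in electronic energy above the complex of the two partners at ωB97M-V/def2-TZVP//B3LYP-D3(BJ)/def2-SVP in the gas phase: the propyl member, 9.6 kcal/mol, and the cyclopropyl member, 10.2 kcal/mol, and the isopropyl member, 10.5 kcal/mol, about the same; the methoxymethyl member, 12.1 kcal/mol, and the difluoromethyl member, 12.5 kcal/mol, about the same. Across the series that comes to a range of 2.9 kcal/mol between the lowest and the highest value of the barrier in electronic energy above the complex of the two partners at ωB97M-V/def2-TZVP//B3LYP-D3(BJ)/def2-SVP in the gas phase in the series.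

Now we go looking for a companion quantity, one at a time. We begin at the two ends of the path. What does closing the ring give in each member? In the calculation, in rising order of the reaction energy in electronic energy between the minima at the two ends of the path at ωB97M-V/def2-TZVP//B3LYP-D3(BJ)/def2-SVP in the gas phase: the propyl member, -62.7 kcal/mol, and the cyclopropyl member, -62.0 kcal/mol, and the isopropyl member, -62.0 kcal/mol, and the difluoromethyl member, -61.7 kcal/mol, about the same; the methoxymethyl member, -55.9 kcal/mol.

Next we step to the saddle point itself, and for that we need one more convention: the charges are IAO charges and the bond orders are of Wiberg's kind, in the IAO basis, at B3LYP-D3(BJ)/def2-SVP. Where on the path do the five stand? The transition state is early in all five members. We take the member with the two fluorines by itself: at the transition state of the difluoromethyl member, C7-C4 and C3-N5 are about equally far along.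

Let us now compare all five at the new bond on the nitrogen side, the separation between C3 and N5. In the optimised structures, in rising order of the length of C3-N5 at the transition state: the methoxymethyl member, 2.30 Å, and the difluoromethyl member, 2.31 Å, about the same; the cyclopropyl member, 2.38 Å, and the isopropyl member, 2.39 Å, and the propyl member, 2.39 Å, about the same. Does the C3-N5 distance go along with the barrier? Among the five members, in every pair that differs in both, the lower barrier in electronic energy above the complex of the two partners at ωB97M-V/def2-TZVP//B3LYP-D3(BJ)/def2-SVP in the gas phase goes with the longer C3-N5 distance at the transition state.

We turn to the other new bond, C7-C4. For the three groups of carbon and hydrogen, the optimised structures have C7-C4 at 2.30 Å at the transition state of the propyl member, C7-C4 at 2.30 Å at the transition state of the isopropyl member and C7-C4 at 2.29 Å at the transition state of the cyclopropyl member. The two groups with oxygen or fluorine on the attached carbon have C7-C4 at 2.32 Å at the transition state of the methoxymethyl member and C7-C4 at 2.33 Å at the transition state of the difluoromethyl member.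

What about C7 itself, the atom that carries the group we vary? For the three groups of carbon and hydrogen, the calculation has a charge of 0.03 e on C7 at the transition state of the propyl member, a charge of 0.02 e on C7 at the transition state of the isopropyl member and a charge of 0.02 e on C7 at the transition state of the cyclopropyl member. With oxygen or fluorine on the attached carbon, we read a charge of 0.00 e on C7 at the transition state of the methoxymethyl member and a charge of -0.04 e on C7 at the transition state of the difluoromethyl member. Does the charge on C7 go along with the barrier? Among the five members, in every pair that differs in both, the lower barrier in electronic energy above the complex of the two partners at ωB97M-V/def2-TZVP//B3LYP-D3(BJ)/def2-SVP in the gas phase goes with the more positive charge on C7 at the transition state; in two further pairs the barrier differs though that charge does not.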